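What happens, bond by bond, in the step `C[C:5](=[CH2:7])[N-:4][N+:6]#[C:2]CC#N>>C[C:5]1=[N:4][N:6]=[C:2](CC#N)[CH2:7]1`, and how high is its barrier?

C2-C7 has to form; it is the one new bond in the drawing, and no bond is drawn as broken. N4-C5 rises to a double bond, and C5-C7 drops to a single bond. C2-N6 is drawn triple in the reactant and double in the product. N4-N6 is drawn single on both sides.

As drawn, from left to right, this step is a 1,5-electrocyclisation of an N-vinyl nitrile imine.

The reactant `[CH2:7]=[C:5](C)[N-:4][N+:6]#[C:2]CC#N` is an open chain with a negative formal charge on N4 and a positive formal charge on N6. C5 carries a methyl group, and C7 is a terminal methylene end. C2 carries a methylene group that bears the cyano group. These substituents take no part in the bond changes as drawn. The product `C[C:5]1=[N:4][N:6]=[C:2](CC#N)[CH2:7]1` has a five-membered ring. C7 is already joined to C5, and C2 is linked to C5 through N6 and N4, so a new link from C2 to C7 closes the ring.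

Where bonds and atoms are compared below, the bond orders are of Wiberg's kind, in the IAO basis and the charges are IAO charges, at B3LYP-D3(BJ)/def2-SVP.

How long is the new bond at the transition state? The optimised structure has C2-C7 at 2.42 Å at the transition state, and the path closes with C2-C7 at 1.50 Å at the product end of the path. What is its bond order there? The new bond stands with a bond order of 0.31 for C2-C7 at the transition state, and C2-C7 has made 25% of its change in bond order.

Which values do the other reacting bonds take at this point? The structure shows a bond order of 1.29 for N4-C5, a bond order of 1.55 for C5-C7 and a bond order of 2.01 for C2-N6. The bond drawn single on both sides comes with a bond order of 1.38 for N4-N6.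

Where between reactant and product does this structure lie? The saddle point is early, and along the path the bonds change in one stage.

Do the two carbon ends that meet shift in charge on the way there? The path starts with C2 with a charge of -0.05 e at the reactant end of the path and arrives at C2 with a charge of 0.03 e at the transition state. For the methylene end, it has C7 with a charge of -0.35 e at the reactant end of the path and C7 with a charge of -0.36 e at the transition state.

Energies come in now. Unless something else is named, an energy here is an electronic energy with zero-point energy at M06-2X/def2-TZVP on geometries from B3LYP-D3(BJ)/def2-SVP in the gas phase, and a barrier is counted from the minimum at the reactant end of the path.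

How high is the climb? The calculation gives a barrier of 16.0 kcal/mol in electronic energy with zero-point energy above the minimum at the reactant end of the path at M06-2X/def2-TZVP//B3LYP-D3(BJ)/def2-SVP in the gas phase.

Where does the step end? It ends with a -49.2 kcal/mol reaction energy in electronic energy with zero-point energy between the minima at the two ends of the path at M06-2X/def2-TZVP//B3LYP-D3(BJ)/def2-SVP in the gas phase.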